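Student: What happens to the bonds when these two molecules react?

Tutor: Let us begin with the drawing: `CC[N+:8](=[CH2:2])[O-:7].CCN(C)[C:3]#[N:4]>>CCN(C)[C:3]1=[N:4][CH2:2][N:8](CC)[O:7]1`. Take the left partner first, `[CH2:2]=[N+:8]([O-:7])CC`. Its C2 is a methylene end, drawn double to N8. N8 carries an ethyl group and the formal positive charge, and O7, also on N8, carries the formal negative charge. The right partner is `CCN(C)[C:3]#[N:4]`. There C3 is drawn triple to N4, and on its other side C3 holds a nitrogen bearing a methyl group and an ethyl group. N4 has no substituent at all. As drawn, from left to right, this step is a 1,3-dipolar cycloaddition of a nitrone to a nitrile.

Now compare the two sides of the drawing. C2 becomes bonded to N4, and O7 becomes bonded to C3, so two bonds form: C2-N4 and O7-C3. The result, `CC[N:8]1[CH2:2][N:4]=[C:3](N(C)CC)[O:7]1`, has a ring of five atoms: C3, N4, C2, N8 and O7. The ethyl group stays on N8, the nitrogen with its methyl and ethyl groups stays on C3, and the drawing shows no formal charges. C2-N8 drops to a single bond, and N4-C3 is drawn double.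

Two conventions come next. What follows is electronic energy at B3LYP-D3(BJ)/def2-SVP in the gas phase wherever nothing else is named, with each barrier counted from the complex of the two partners. Also, the bond orders are of Wiberg's kind, in the IAO basis.

With those in hand, let us walk the path from the left side of the drawing to the right. Where does the transition state lie? In the calculation, the transition state comes at 52% of the stretch of the path in which the bonds change. Turn to the atom pairs C2, N4 and O7, C3. Here at 52% of the stretch of the path in which the bonds change the electronic energy at B3LYP-D3(BJ)/def2-SVP in the gas phase is 16.0 kcal/mol above the complex of the two partners, with C2-N4 at 2.06 Å (bond order 0.37), O7-C3 at 1.98 Å (0.36).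

How high is the climb to that point? The calculation gives the step a barrier in electronic energy above the complex of the two partners at B3LYP-D3(BJ)/def2-SVP in the gas phase that comes to 16.0 kcal/mol, and beside it stands a barrier in electronic energy above the complex of the two partners at ωB97M-V/def2-TZVP//B3LYP-D3(BJ)/def2-SVP in the gas phase that comes to 17.3 kcal/mol.

How far have the bond changes come there? Judged by how far the bond changes have come at the transition state, 36% on average (under 40% early, over 60% late), the transition state is early; the per cent of the stretch says where it lies on the way, which is another measure.

Do C2-N4 and O7-C3 change together, or one after the other? Along the path C2-N4 and O7-C3 change together. Of the path as a whole, the path runs in one stage.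

At what point is each of them half changed? C2-N4 is half changed at 60% of the stretch of the path in which the bonds change, and O7-C3 is half changed at 64% of that stretch.

Stay with the same four atoms, C2, N4, O7 and C3. Then at 99% of the stretch of the path in which the bonds change the electronic energy at B3LYP-D3(BJ)/def2-SVP in the gas phase is 18.5 kcal/mol below the complex of the two partners, with C2-N4 at 1.49 Å (bond order 0.98), O7-C3 at 1.44 Å (0.95). The point at 99% of that stretch is not the path's end: its energy stands 6.7 kcal/mol above the minimum at the product end of the path. The step as a whole has a reaction energy in electronic energy between the minima at the two ends of the path at B3LYP-D3(BJ)/def2-SVP in the gas phase that comes to -25.2 kcal/mol.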